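`Brc1ccc(-c2cc[n:3][c:9]([N:5]=[N+:7]=[N-:6])c2)cc1`

Which bonds have to be made and broken, N3-N6 among them, in `Brc1ccc(-c2cc[n:3][c:9]([N:5]=[N+:7]=[N-:6])c2)cc1>>Brc1ccc(-c2cc[n:3]3[n:6][n:7][n:5][c:9]3c2)cc1`? As drawn, from left to right, this step is an azide-tetrazole ring closure.

What changes between the labelled atoms? The new bond is N3-N6, and it joins the ring nitrogen to the terminal nitrogen of the azide group. The drawing shows no bond that breaks. C9-N5, a single bond on the left, gains double-bond character on the right.

What is the molecule on the left? It is a pyridine with two substituents. The azide group is attached to C9 through N5, and its chain runs from N5 through N7 to N6, with a formal positive charge on N7 and a formal negative charge on N6. A para-bromophenyl group stands on the ring carbon para to N3.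

What sits at the reacting atoms? N3 bears no substituent, and its two neighbours are C9 and a ring carbon with one hydrogen. C9 is bonded to N3, to N5 and to a second ring carbon with one hydrogen. N6 has N7 as its only neighbour.

What is the molecule on the right? It is a neutral bicycle with no formal charges, in which a five-membered ring of four nitrogens and one carbon is fused to a six-membered ring that carries the para-bromophenyl group. The two rings share N3 and C9, and the new ring runs N3, N6, N7, N5, C9.

All energies are electronic energies in the gas phase; a reaction energy is the difference between the reactant and the product, each at its lowest located minimum; the geometries come from B3LYP-D3(BJ)/def2-SVP and stay the same at both levels. At M06-2X/def2-TZVP this step's reaction energy is -1.7 kcal/mol; at ωB97M-V/def2-TZVP it is -4.0 kcal/mol; that is a shift of -2.3 kcal/mol. Over 401 counted steps of this class, shifts run from -2.9 kcal/mol to -2.2 kcal/mol in eight cases of ten, with a median of -2.4 kcal/mol; this step, one of those counted, lies inside that span. For a further step of this class, take 2.4 kcal/mol off the value at M06-2X/def2-TZVP, and the result estimates its reaction energy at ωB97M-V/def2-TZVP, with a margin of 0.5 kcal/mol, that span's farthest reach from its median; what the margin covers is the shift's spread among the counted steps, not the error of either level. Applied to this step, the rule turns -1.7 kcal/mol into -4.1 kcal/mol (less 2.4 kcal/mol); at ωB97M-V/def2-TZVP the calculation gives -4.0 kcal/mol, 0.1 kcal/mol away, inside the margin.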